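`O=[C:4]=[CH2:5].FC=[C:8]=[O:1]`

Two bonds have to be made here, C5-C8 and C4-O1, and nothing has to be broken outright: C5-C4 drops to a single bond and C8-O1 drops to a single bond. Both starting molecules are ketenes, each a chain of carbon, carbon and oxygen joined by two double bonds. One is the parent ketene, `O=[C:4]=[CH2:5]`. C5 is its methylene end, carrying two hydrogens, and C4 is its central carbon, double-bonded to C5 on one side and to an unlabelled oxygen on the other. The other is fluoroketene, `FC=[C:8]=[O:1]`. C8 is its central carbon and O1 its oxygen, and the carbon at the other end of the chain carries one fluorine and one hydrogen. So the hydrogens of the methylene end sit directly on C5, and the fluorine sits one atom away from C8. Both carbons of the parent ketene go into the new ring; from fluoroketene, C8 and O1 go in, and the fluorine-bearing carbon stays outside.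

The product is `O=C1C/C(=C\F)O1`, a molecule with one four-membered ring. In the labelled drawing, `O=[C:4]1[CH2:5]/[C:8](=C\F)[O:1]1`, the ring runs C4, C5, C8, O1 and back to C4. C4 is now a ring carbonyl carbon: it keeps its unlabelled oxygen as a double bond outside the ring. C5 is a ring methylene between C4 and C8, still with both hydrogens. O1 is the ring oxygen, singly bonded to C4 and C8. C8 carries a double bond out of the ring to the carbon with the fluorine and the hydrogen, the same double bond it already had in fluoroketene. The fluorine therefore ends up on an alkene carbon, one atom outside the ring.

47 reactions that we have computed ourselves make up a card of this reaction's class: each, as drawn, a [2+2] cycloaddition of two ketenes to a 4-alkylidene beta-lactone (the diketene type), each with a path that joins its two ends; all of them pair two ketenes with at most one group each, and have a halogen as their varied group. Energies are electronic energies at ωB97M-V/def2-TZVP//B3LYP-D3(BJ)/def2-SVP in the gas phase; a barrier counts from the separated molecules. The card's barriers have a median of 13.7 kcal/mol; eight of ten lie between 9.3 kcal/mol and 18.6 kcal/mol. As an estimate for a member left out, the median of the others has a mean absolute error of 2.9 kcal/mol; for 40% of the members it lies within two kcal/mol. For this reaction the estimate, the median of the other members, is 13.8 kcal/mol. Calculated, the barrier is 10.6 kcal/mol. This barrier lies inside the span in which eight of ten of the card's barriers lie. The estimate came out 3.2 kcal/mol too high, a miss about as large as the card's mean error of 2.9 kcal/mol. At the saddle point, C5-C8 measures 1.64 Å to 1.92 Å in eight of ten of the card's reactions, 1.79 Å by the card's estimate and 1.61 Å in the calculation; C4-O1 measures 2.35 Å to 2.60 Å in eight of ten of the card's reactions, 2.45 Å by the card's estimate and 2.42 Å in the calculation. Judged by how far the bond changes have come, the transition state is central.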